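How far along its path does the saddle point of this step lie, and where does that place the step among others of its class?

At the reactant end of the path, before any bond has started to change, stands one neutral molecule, `Brc1ccc(O/C=N/c2ccccc2)cc1`. The whole step, with its reacting atoms labelled, is `Brc1cc[c:3]([O:2]/[CH:7]=[N:6]/c2ccccc2)cc1>>Brc1cc[c:3]([N:6](c2ccccc2)[CH:7]=[O:2])cc1`. The step drawn here, read from left to right, is a Chapman rearrangement.

The reactant holds two aromatic rings, joined through a chain of three atoms. The first ring is a para-bromophenyl ring. Its carbon C3 carries O2, the bromine sits on the ring carbon opposite C3, and both ring carbons next to C3 carry hydrogen. O2 has two neighbours, C3 and C7, and both of its bonds are drawn single. C7 carries one hydrogen and no carbon group, and it is joined to N6 by a double bond. N6 carries the second ring, an unsubstituted phenyl ring, and has no hydrogen.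

The product is an isomer of the reactant: nothing enters and nothing leaves. It is a formamide whose nitrogen bears both aromatic rings. Reading the two structures side by side gives four bonds to account for. C3-N6 forms, a new bond between the ring carbon and the nitrogen. C3-O2 breaks, and the bromophenyl ring is lost from oxygen. O2-C7 rises to a double bond. C7-N6 drops to a single bond.

Everything else in the molecule stays where it is drawn. The bromine remains on its ring, opposite the carbon that changes partners. The phenyl ring remains on N6, and the hydrogen remains on C7. Thus the bromophenyl ring travels from one end of the chain to the other, while the chain itself stays connected through C7. At the product end, N6 has three carbon neighbours: C3, C7 and the phenyl ring carbon. C3 keeps its two ring neighbours and now carries N6. O2 is bonded to C7 alone, and C7 carries O2, N6 and its hydrogen.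

Energies are electronic, at B3LYP-D3(BJ)/def2-SVP in the gas phase, counted from the minimum at the reactant end of the path; how far a bond has come means the share made of its change in Wiberg bond order between the path's two ends. 44.5 kcal/mol is the barrier, -17.9 kcal/mol the reaction energy. At the saddle point C3-N6 measures 1.90 Å (bond order 0.47) and C3-O2 measures 1.79 Å (bond order 0.51). There the two forming and breaking bonds have come 47% of their way on the mean; in its class, 111 steps computed alike, the median is 46% and eight of ten lie between 45% and 47%: this step lies at the upper edge of that span, within a point of its end. Of these steps the half with a reaction energy of -18.7 kcal/mol or under has its saddle points at a median of 46%, the other half at 46%: within a point of each other: in this class the two halves do not part; this step is of the less downhill half. Three classes computed alike, in the order of their median reaction energies, each with that median and with the median of how far the bonds have come at its saddle points: 1,474 steps of the kind a 1,3-dipolar cycloaddition of a nitrile oxide to an alkene: -34.6 kcal/mol, 26%; this step's own class, 111 steps: -18.7 kcal/mol, 46%; 45 steps of the kind a 1,3-silyl shift of an allylsilane: +4.2 kcal/mol, 52%. Within one point of the median of this step's class: there lie eight of ten or more of its steps, and so much a next step of the class has to allow for. At the more reliable ωB97M-V/def2-TZVP the median reaction energy for the 1,3-dipolar cycloaddition of a nitrile oxide to an alkene would be about -45 kcal/mol in place of -34.6 kcal/mol.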